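Which bonds have to be made and broken when these two molecules join into one ring?

Start from the drawing, where those bonds can be read off: `C[C:9](=[O:7])[CH:10]=[C:8]=[O:5].C[C:2](c1c(F)c(F)c(F)c(F)c1F)=[O:3]>>C[C:9]1=[CH:10][C:8](=[O:5])[O:3][C@@:2](C)(c2c(F)c(F)c(F)c(F)c2F)[O:7]1`. As drawn, from left to right, this step is a [4+2] cycloaddition of an alpha-oxoketene with a carbonyl compound to a 1,3-dioxin-4-one.

Two bonds have to be made: O7-C2 and C8-O3. No bond of the drawing breaks outright; the other changes are changes of drawn bond order.

One molecule on the left is a ketene with a side chain. C8 is doubly bonded to O5 and to C10, C10 carries one hydrogen and a single bond to C9, and C9 bears a methyl group and a double bond to O7. The other molecule is a ketone: C2 is doubly bonded to O3 and carries a methyl group and a pentafluorophenyl ring, a benzene ring with a fluorine on each of its five free positions.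

The right side is one molecule with a six-membered ring made up of C2, O3, C8, C10, C9 and O7. C2-O3 drops to a single bond. O7-C9 drops to a single bond, and C10-C8 drops to a single bond, while C9-C10 rises to a double bond.

In the product, O5 is a carbonyl oxygen outside the ring, on C8. C9 carries the methyl group, and C10 carries one hydrogen. C2 is bonded to O3, O7, a methyl group and the pentafluorophenyl ring: four different substituents, with one configuration drawn at this centre. No atom on either side bears a formal charge.

One set of geometries, optimised at B3LYP-D3(BJ)/def2-SVP, serves both levels; by reaction energy is meant the difference between the separate, relaxed molecules of the two sides; the comparison is of electronic energies in the gas phase. This step's reaction energy reads -20.8 kcal/mol at B3LYP/def2-SVP and -29.3 kcal/mol at B3LYP-D3(BJ)/def2-SVP: a shift of -8.5 kcal/mol. In this class, with 473 steps counted, the shift has its median at -6.1 kcal/mol; -7.6 kcal/mol to -4.3 kcal/mol holds eight of ten; this step, one of those counted, lies under that span. For a further step in this class, its reaction energy at B3LYP/def2-SVP less 6.1 kcal/mol stands for the one at B3LYP-D3(BJ)/def2-SVP, usually to within 1.8 kcal/mol (how far that span reaches from its median); it is the shift's spread that the margin measures: how near either level comes to the true value is another matter. Applied to this step, the rule turns -20.8 kcal/mol into -26.9 kcal/mol (less 6.1 kcal/mol), against -29.3 kcal/mol at B3LYP-D3(BJ)/def2-SVP, a gap of 2.4 kcal/mol, outside the margin.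

How often such an estimate holds was counted on some computed cases of the class; for further cases it may hold less often.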